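How far does the barrier of this step shift between two kinds of calculation, and what should I allow for on a next step of its kind?

Let us start from the drawing, `C[N:4](CN)[O:6][C:9](C)(C)C>>C[N+:4](CN)([O-:6])[C:9](C)(C)C`, where a tert-butyl group sits on O6, and N4 carries a methyl group and an aminomethyl group. The bonds that change in this step: a carbon-nitrogen bond forms and a carbon-oxygen bond breaks; the members of its class, steps that start from one molecule, drawn from two public data sets and recomputed here, share this pattern. The sorting looks at the changing bonds and at which of them share an atom, at nothing beyond in the molecule; the members hold up to 10 non-hydrogen atoms.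

The reactant is a neutral hydroxylamine ether. N4 holds three single bonds: one to the methyl carbon, one to the methylene carbon of the aminomethyl group, and one to O6. That group ends in a primary amino nitrogen. O6 has two neighbours, N4 and C9, and it links the two. C9 is the central carbon of the tert-butyl group, with three methyl groups on it and no hydrogen. In the step, C9 changes partner: C9-O6 breaks and C9-N4 forms, so the tert-butyl group moves from oxygen to the neighbouring nitrogen. The product is an isomer of the reactant, an amine oxide. N4 now bears four substituents and a formal positive charge, while O6, bonded to N4 alone, bears a formal negative charge.

The geometries come from B3LYP-D3(BJ)/def2-SVP; the barriers, electronic energies in the gas phase, count from the minimum at the reactant end of the path. At B3LYP-D3(BJ)/def2-SVP this step's barrier is 74.0 kcal/mol, at ωB97M-V/def2-TZVP 75.4 kcal/mol: a move by +1.4 kcal/mol. Eight of ten of the 120 steps of its class computed alike show a move between -2.1 kcal/mol and +3.6 kcal/mol, with a median of -0.6 kcal/mol: this step lies inside that span. Here the allowance outweighs the class's median move, -0.6 kcal/mol; for a next step of this class computed alike, add the class's median to its barrier at B3LYP-D3(BJ)/def2-SVP and allow 4.2 kcal/mol either way for the barrier at ωB97M-V/def2-TZVP: it held in eight of ten or more of these steps. This step's own barriers, 74.0 kcal/mol at B3LYP-D3(BJ)/def2-SVP and 75.4 kcal/mol at ωB97M-V/def2-TZVP, differ by 1.4 kcal/mol; once the median is added the distance is 2.0 kcal/mol (the sum: 73.4 kcal/mol): within the allowance; here the barrier at B3LYP-D3(BJ)/def2-SVP taken as it is lies nearer than the sum. This step is one of the 120 steps counted.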